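As drawn, `[CH:8]#[N+:1][CH2-:4]` carries only hydrogen atoms on its two carbon ends, C4 and C8, with N1 between them. In `CO/[CH:2]=[CH:9]/C#N` the methoxy group sits on C2 and the cyano group on C9. The product `CO[C@H:2]1[CH2:4][N:1]=[CH:8][C@@H:9]1C#N` is a five-membered ring. C8-C9 forms and C4-C2 forms, and the methoxy and cyano groups end up on neighbouring ring carbons.

The forecaster reasoned that C4 should act as the nucleophilic end of an electron-rich ylide, but was probably mistaken, since in a simple nitrile ylide that end is usually the other carbon, C8. It reasoned that the cyano group should make C2 the electrophilic carbon of the alkene, and that the methoxy group would blunt this somewhat. The forecaster thought that the ylide could bend cheaply toward the shape the ring asks of it, so a small climb was expected. For the reaction energy the forecaster argued that two new carbon-carbon single bonds and the loss of charge separation should release a great deal of energy.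

A convention is needed before any energy is quoted: the level is ωB97M-V/def2-TZVP//B3LYP-D3(BJ)/def2-SVP in the gas phase and the energies are given in electronic energy, unless something else is named; a barrier is counted from the separated molecules. For the saddle point the calculation gives a barrier in electronic energy above the separated molecules at ωB97M-V/def2-TZVP//B3LYP-D3(BJ)/def2-SVP in the gas phase that comes to 9.5 kcal/mol. On the height of the climb, the blind forecast of 6.0 kcal/mol for the barrier in electronic energy above the separated molecules at ωB97M-V/def2-TZVP//B3LYP-D3(BJ)/def2-SVP in the gas phase came out 3.5 kcal/mol too low. The two sides of the equation are separated by a reaction energy of -68.0 kcal/mol in electronic energy between the separate, relaxed molecules of the two sides at ωB97M-V/def2-TZVP//B3LYP-D3(BJ)/def2-SVP in the gas phase. The blind forecast of -56.0 kcal/mol for the reaction energy in electronic energy between the separate, relaxed molecules of the two sides at ωB97M-V/def2-TZVP//B3LYP-D3(BJ)/def2-SVP in the gas phase came out 12.0 kcal/mol too high.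

The same saddle point can be quoted in other kinds of energy. With vibrations at their lowest level included, going from electronic energy to electronic energy with zero-point energy at B3LYP-D3(BJ)/def2-SVP in the gas phase moves the barrier, counted from the separated molecules, by 0.8 kcal/mol, which counts as about the same. One step on, going from electronic energy to enthalpy at B3LYP-D3(BJ)/def2-SVP in the gas phase moves the barrier, counted from the separated molecules, by 0.3 kcal/mol, which counts as about the same. The free energy of activation is the difference in free energy between the transition state and the chosen starting point, the quantity that enters the exponent of a rate expression. In the plain harmonic treatment, going from electronic energy to free energy (harmonic, 1 atm) at B3LYP-D3(BJ)/def2-SVP in the gas phase raises the barrier, counted from the separated molecules, by 12.1 kcal/mol. Treating the low modes separately and changing the standard state leads to a barrier in free energy (low modes after Grimme, 1 M) above the separated molecules at ωB97M-V/def2-TZVP//B3LYP-D3(BJ)/def2-SVP in the gas phase that comes to 20.1 kcal/mol.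

There remains the starting point of the count. The two partners form a complex ahead of the saddle point, and from there the optimised structures yield a barrier in electronic energy above the complex of the two partners at ωB97M-V/def2-TZVP//B3LYP-D3(BJ)/def2-SVP in the gas phase that comes to 14.5 kcal/mol.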